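Both molecules present their reacting atoms plainly. In the diazo compound `C[C:7](c1ccccc1)=[N+:2]=[N-:3]` the carbon C7 bears a methyl group and a phenyl group and is doubly bonded to N2, which is doubly bonded in turn to the terminal nitrogen N3; N2 carries the formal positive charge and N3 the formal negative charge. In the alkyne `c1coc([C:6]#[CH:5])n1` the triple bond joins C6, which bears an oxazole ring through the ring carbon between oxygen and nitrogen, to C5, which bears one hydrogen. One end of the alkyne is substituted and the other is not, and the two ends of the diazo unit are also unlike: a carbon with two groups on it and a bare nitrogen.

C7 and N3 must each take a new bond, one to C5 and one to C6, and a five-membered ring closes with N2 as a ring member. The pairing can be made in two ways. In one, drawn as `C[C:7](c1ccccc1)=[N+:2]=[N-:3].c1coc([C:6]#[CH:5])n1>>C[C@@:7]1(c2ccccc2)[N:2]=[N:3][C:6](c2ncco2)=[CH:5]1`, C7-C5 forms and N3-C6 forms, which puts the oxazole-bearing carbon next to N3 in the product `C[C@]1(c2ccccc2)C=C(c2ncco2)N=N1`; this is the substituted carbon at nitrogen path. In the other, drawn as `C[C:7](c1ccccc1)=[N+:2]=[N-:3].c1coc([C:6]#[CH:5])n1>>C[C@:7]1(c2ccccc2)[N:2]=[N:3][CH:5]=[C:6]1c1ncco1`, C7-C6 forms and N3-C5 forms, which puts the oxazole-bearing carbon next to C7 in the product `C[C@:7]1(c2ccccc2)[N:2]=[N:3][CH:5]=[C:6]1c1ncco1`; this is the substituted carbon at carbon path. On both paths C7-N2 drops to a single bond and C5-C6 drops to a double bond. The reacting atoms form a ring of five atoms at each transition state, so the fork lies in which alkyne carbon meets which end of the diazo unit.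

From the structures alone, a forecaster would weigh the orbitals of the two molecules and the groups on C7. The forecaster reasoned that the filled orbital of the diazo compound would dominate and would have its largest coefficient on C7. It reasoned that the oxazole ring on C6 would polarise the empty orbital of the alkyne toward C5. The forecaster thought that the best orbital match would pair C7 with C5 and leave N3 to close onto C6. It argued that C7 would bond more readily to a bare terminal carbon than to a carbon next to the oxazole ring. The forecaster expected that the substituted carbon at nitrogen path would have the lower barrier by a clear gap.

Here the level is ωB97M-V/def2-TZVP//B3LYP-D3(BJ)/def2-SVP in the gas phase, energies are told in electronic energy and a barrier is measured from the separated molecules, save where something else is named. As to the ordering of the two barriers, the blind forecast that the substituted carbon at nitrogen path would have the lower barrier does not hold: the barrier in electronic energy above the separated molecules at ωB97M-V/def2-TZVP//B3LYP-D3(BJ)/def2-SVP in the gas phase on the substituted carbon at nitrogen path, 12.2 kcal/mol, is higher than that on the substituted carbon at carbon path, 10.1 kcal/mol. The blind forecast of 2.5 kcal/mol for the gap by which the substituted carbon at nitrogen path would lie below the other, both barriers taken in electronic energy above the separated molecules at ωB97M-V/def2-TZVP//B3LYP-D3(BJ)/def2-SVP in the gas phase, came out 4.6 kcal/mol too large. The substituted carbon at carbon path is favoured over the substituted carbon at nitrogen path, of the paths computed: the barrier in electronic energy above the separated molecules at ωB97M-V/def2-TZVP//B3LYP-D3(BJ)/def2-SVP in the gas phase of the substituted carbon at nitrogen path lies 2.1 kcal/mol above that of the substituted carbon at carbon path.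

With the barriers in place, the remaining questions concern the products and the saddle points themselves. For the two ring products, the reaction energy in electronic energy between the separate, relaxed molecules of the two sides at ωB97M-V/def2-TZVP//B3LYP-D3(BJ)/def2-SVP in the gas phase on the substituted carbon at nitrogen path, -56.0 kcal/mol, is higher than that on the substituted carbon at carbon path, -58.3 kcal/mol.

How far have the new bonds come at each saddle point? For the two transition states, the bond orders are of Wiberg's kind, in the IAO basis and the charges are IAO charges, at B3LYP-D3(BJ)/def2-SVP. The transition state is early in both paths. Turning to the bonds, C7-C6 has covered 25% of the way to its product bond order at the transition state of the substituted carbon at carbon path, while N3-C5 has covered 26% of the way to its product bond order. At the transition state of the substituted carbon at carbon path, N3-C5 and C7-C6 are about equally far along. For the rival orientation, C7-C5 has covered 33% of the way to its product bond order at the transition state of the substituted carbon at nitrogen path, while N3-C6 has covered 20% of the way to its product bond order.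

The charges come next. On the atoms of the diazo unit, the two paths are about the same in the charge on C7 and the charge on N3, all at the transition state. The alkyne carbons C5 and C6 carry -0.19 e on C5 at the transition state of the substituted carbon at carbon path and -0.11 e on C6. On the rival path, C5 and C6 carry -0.20 e on C5 at the transition state of the substituted carbon at nitrogen path and -0.08 e on C6.

The barriers can also be read at the level of the geometries, where the barrier in electronic energy above the separated molecules at B3LYP-D3(BJ)/def2-SVP in the gas phase on the substituted carbon at carbon path, 6.3 kcal/mol, is lower than that on the substituted carbon at nitrogen path, 9.6 kcal/mol.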